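Take `O=[C:8]=[N:9]/[C:4](O)=[CH:6]/O>>O=[C:8]1[N:9]=[C:4](O)[CH:6]1O` and start with what sits on the reacting atoms: C4 carries a hydroxyl group, C6 carries a hydroxyl group and a hydrogen, and C8 carries a doubly bonded oxygen. A carbon-carbon bond forms, a carbon-nitrogen single bond becomes a double bond, a carbon-carbon double bond becomes a single bond and a carbon-nitrogen double bond becomes a single bond: this pattern the step shares with the other members of its class, steps that start from one molecule, all from a public data set, all recomputed alike. Of a structure only the changing bonds, and which of them have an atom in common, decide on membership; 10 non-hydrogen atoms is the largest member's size.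

What is the reactant, then? You have one open chain running C8, N9, C4, C6, with its oxygens as substituents. C8 is doubly bonded to its oxygen and to N9: an isocyanate group. N9 is joined to C4 by a single bond. C4 and C6 share a double bond, and each of them has a hydroxyl group, so that part of the molecule is an enediol.

Which atoms can meet? Look at the two ends of the chain, C6 and C8. Now read the changes off the drawing: C6-C8 forms, C4-C6 drops to a single bond, C4-N9 rises to a double bond, and N9-C8 drops to a single bond. At the saddle point the reacting atoms form a ring of four atoms.

And what do you have on the right? The new feature is a ring of four atoms, closed by C6-C8. C8 is now a carbonyl carbon bonded to N9 and C6, C4 bears its hydroxyl group beside the double bond to N9, and C6 is a saturated ring carbon bearing a hydroxyl group and a hydrogen.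

On geometries from B3LYP-D3(BJ)/def2-SVP throughout: electronic energies in the gas phase, with barriers from the minimum at the reactant end of the path. This step's barrier is 34.4 kcal/mol at B3LYP/def2-SVP and 34.2 kcal/mol at B3LYP-D3(BJ)/def2-SVP: it moves by -0.2 kcal/mol. In its class, 289 steps computed alike, the same change comes to -0.3 kcal/mol in the median and to between -0.8 kcal/mol and +0.1 kcal/mol in eight of ten: this step lies inside that span. In the median the class hardly moves, by -0.3 kcal/mol: what matters is the allowance; take the barrier at B3LYP/def2-SVP of a next step computed alike and add the median of its class; the barrier at B3LYP-D3(BJ)/def2-SVP should lie within 0.5 kcal/mol of that: it held in eight of ten or more of these steps. If nothing is added, this step's barrier at B3LYP/def2-SVP is 0.2 kcal/mol off the one at B3LYP-D3(BJ)/def2-SVP; the sum with the median, 34.1 kcal/mol, is 0.1 kcal/mol off, within the allowance. The 289 steps counted include this step.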